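A: The forecaster could see the structures, the bonds that change, the level, the medium and what was asked. It could see no number of the calculation. The step as drawn is `N#Cc1cccc([C:9](=O)[O:5][N-:6][C:1](=O)[CH3:4])c1>>O=[C:1]=[N:6][CH3:4].N#Cc1cccc([C:9](=O)[O-:5])c1`.

B: What kind of step is that?

A: As drawn, from left to right, this step is a Lossen rearrangement of an O-acyl hydroxamate anion to an isocyanate and a carboxylate ion.

B: Walk me through the atoms.

A: N6 carries the negative charge. It is bonded to O5 and to C1, and C1 bears the methyl carbon C4 and a carbonyl oxygen. O5 leads on to the carbonyl carbon C9, which stands on a ring with a cyano group meta to it. Across the arrow, C4-N6 forms, C4-C1 and N6-O5 break, and C1-N6 rises to a double bond.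

B: With only that in hand, what was the thinking on the barrier?

A: The forecaster reasoned that the cyano group should help the leaving carboxylate and lower the barrier. It reasoned that the methyl group should be a poor migrator because it could not stabilise the partial positive charge at the bridging carbon. The forecaster expected these two effects to roughly offset.

B: And the geometry?

A: The forecaster pictured C4 roughly midway between C1 and N6 in a bridging arrangement. It expected C4-C1 to be stretched and C4-N6 to be still long. It judged bond breaking and bond forming to be about midway. The forecaster concluded that the transition state would be central.

B: Now the calculation. How high is the climb?

A: For the energies, what follows is electronic energy at ωB97M-V/def2-TZVP on geometries from B3LYP-D3(BJ)/ma-def2-SVP (with p functions on hydrogen) in a conductor-like polarizable continuum model of water wherever nothing else is named, with each barrier counted from the minimum at the reactant end of the path; the geometries were optimised in that medium too. The climb comes out as a barrier of 27.9 kcal/mol in electronic energy above the minimum at the reactant end of the path at ωB97M-V/def2-TZVP//B3LYP-D3(BJ)/ma-def2-SVP (with p functions on hydrogen) in a conductor-like polarizable continuum model of water. The blind forecast of 25.0 kcal/mol for the barrier in electronic energy above the minimum at the reactant end of the path at ωB97M-V/def2-TZVP//B3LYP-D3(BJ)/ma-def2-SVP (with p functions on hydrogen) in a conductor-like polarizable continuum model of water came out 2.9 kcal/mol too low.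

B: And the step as a whole?

A: It carries a -32.4 kcal/mol reaction energy in electronic energy between the minima at the two ends of the path at ωB97M-V/def2-TZVP//B3LYP-D3(BJ)/ma-def2-SVP (with p functions on hydrogen) in a conductor-like polarizable continuum model of water.

B: Take the bond that C4 leaves.

A: The optimised structures have C4-C1 at 1.52 Å at the reactant end of the path, then C4-C1 at 1.71 Å at the transition state. The forecast of 1.80 Å for C4-C1 came out 0.09 Å too long, which counts as a hit.

B: And the bond to N6?

A: Here the optimised structures have C4-N6 at 1.43 Å at the product end of the path and C4-N6 at 2.02 Å at the transition state. The forecast of 2.05 Å for C4-N6 came out 0.03 Å too long, which counts as a hit.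

B: What about the nitrogen-oxygen bond?

A: The calculation has N6-O5 at 1.46 Å at the reactant end of the path, then N6-O5 at 2.19 Å at the transition state.

B: Where does the charge sit along the way?

A: The bond orders are of Wiberg's kind, in the IAO basis and the charges are IAO charges, at B3LYP-D3(BJ)/ma-def2-SVP (with p functions on hydrogen). The calculation starts from O5 with a charge of -0.27 e at the reactant end of the path, then comes to O5 with a charge of -0.58 e at the transition state. On the nitrogen it starts from N6 with a charge of -0.41 e at the reactant end of the path, then comes to N6 with a charge of -0.29 e at the transition state.

B: How far have the bonds come?

A: The transition state carries a bond order of 0.34 for C4-N6, a bond order of 0.59 for C4-C1 and a bond order of 0.22 for N6-O5. Beside them stand a bond order of 1.72 for C1-N6 and a bond order of 1.40 for O5-C9. C4-N6 has covered 33% of the way to its product bond order, and C4-C1 has covered 40% of the way to its product bond order. N6-O5 has covered 75% of the way to its product bond order.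

B: And the sequence?

A: Along the path N6-O5 changes before C4-N6, and along the path N6-O5 changes before C4-C1. The path runs in one stage. The three forming and breaking bonds have made 49% of their change in bond order on average at the transition state. The blind forecast that the transition state would be central holds: the saddle point is central.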